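The forecaster's first thought went to the charges in this drawing: `c1[n:8]ccc(O)c1/[N+](=N\c1c(C(=O)OCC)cn[nH]1)[O-].c1c(F)ccc(c1)[CH2:5][Br:9]>>C(C)OC(c1c(/N=[N+](/[O-])c2c[n+:8](ccc2O)[CH2:5]c2ccc(F)cc2)[nH]nc1)=O.[Br-:9]`. The change drawn is a halide displacement at carbon by the ring nitrogen of a pyridine-type heteroarene. In the substrate N8 is a ring nitrogen that carries no hydrogen. In the fluorobenzyl bromide C5 is the methylene carbon, bonded to Br9. N8-C5 forms and C5-Br9 breaks. In the product N8 carries a formal positive charge, and bromide stands apart as an anion.

The forecaster reasoned that two neutral partners would become a cation and an anion, and that nothing around them would ease the growing separation of charge. It concluded that this separation should be the main cost of the step. The forecaster reasoned that the benzylic position would help, since the aromatic ring should spread charge at the saddle point. It argued that the hydroxyl group should raise the nucleophilicity of N8, and that the azoxy group should take some of that back. The forecaster judged that these two influences would roughly cancel. It expected the large substrate to stabilise the developing dipole. It also expected the two partners to be well bound to each other before reaction, and that binding should raise the barrier.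

For the geometry, the forecaster reasoned that the transition state should lie late, with the carbon-bromine bond stretched before the charges could stabilise each other. It expected the forming bond between N8 and C5 to stay well above its final length, since benzylic transition states should be slack.

OrbMol v2 (a neural network potential) produced structures and energies. Gas-phase electronic energy is meant, counted from the complex of the two partners, except where stated. The calculation arrives at a barrier that comes to 31.3 kcal/mol. The blind forecast of 22.0 kcal/mol for the barrier came out 9.3 kcal/mol too low. The path began from one starting conformer.

Next come the charges and the two changing bonds. Charges and Wiberg bond orders come from GFN2-xTB. The substrate has given up charge at the transition state, and the fluorobenzyl bromide has taken up charge at the transition state.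

For the bond to bromine, the reactant has a C5-Br9 distance of 1.97 Å at the reactant end. The saddle point has a bond order of 0.40 for C5-Br9 in the transition state and a C5-Br9 distance of 2.63 Å at the transition state. The forecast of 2.52 Å for C5-Br9 was 0.11 Å too short.

For the bond to the ring nitrogen, the product has N8-C5 of length 1.50 Å at the path's end. The saddle point has a bond order of 0.39 for N8-C5 at the transition state and an N8-C5 distance of 1.92 Å at the transition state. The forecast of 2.05 Å for N8-C5 proved 0.13 Å too long. The potential was built to copy ωB97M-V with def2-TZVPD.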